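I start with what sits on the reacting atoms in the drawing: `FC(F)(F)[C:1]([CH:6]=[CH2:4])=[CH2:9].O=C1C=C(F)C(=O)[CH:8]=[CH:2]1>>O=C1C=C(F)C(=O)[C@H:8]2[CH2:9][C:1](C(F)(F)F)=[CH:6][CH2:4][C@@H:2]12`. C1 carries the trifluoromethyl group. C1 is an inner carbon of the diene and stands next to the methylene end C9. C6 is the other inner carbon. It bears one hydrogen and stands next to the methylene end C4. In the other molecule, C2 and C8 each bear one hydrogen and share a double bond. Each of them stands next to a carbonyl carbon. The fluorine sits on the same ring, on neither C2 nor C8.

The step drawn here, read from left to right, is a Diels-Alder reaction.

Now I commit to the bonds. C4-C2 forms. C9-C8 forms. C2-C8 drops to a single bond. C4-C6 drops to a single bond. C1-C9 drops to a single bond. C6-C1 rises to a double bond. At the transition state the reacting atoms form a ring of six atoms, and the shape is endo.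

How high is the barrier? One would expect the trifluoromethyl group to withdraw electron density from the diene. That should weaken the donor-acceptor interaction. The forecaster reasoned that the ring fluorine would make the other partner an even better acceptor. The forecaster concluded that the barrier would sit a little above that of an unsubstituted diene.

And the energy of the whole step? The forecaster reasoned that two pi bonds would become two sigma bonds. It expected the conjugated enedione to make the step run downhill. It thought that the trifluoromethyl group would hardly change that energy.

I fix the terms first: unless something else is named, an energy here is an electronic energy at ωB97M-V/def2-TZVP on geometries from B3LYP-D3(BJ)/def2-SVP in the gas phase and a barrier is counted from the separated molecules. The calculation gives a barrier of 12.2 kcal/mol at ωB97M-V/def2-TZVP//B3LYP-D3(BJ)/def2-SVP in the gas phase, in electronic energy, above the separated molecules. The blind forecast of 14.0 kcal/mol for the barrier in electronic energy above the separated molecules at ωB97M-V/def2-TZVP//B3LYP-D3(BJ)/def2-SVP in the gas phase proved 1.8 kcal/mol too high, which counts as a hit.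

Now I keep the geometries and change the level. The barrier in electronic energy above the separated molecules in the gas phase, always with the saddle point and the minima on both sides as optimised at B3LYP-D3(BJ)/def2-SVP, comes to 5.1 kcal/mol at B3LYP-D3(BJ)/def2-SVP, 8.2 kcal/mol at M06-2X/6-31G(d), 3.2 kcal/mol at PBE0-D3(BJ)/def2-SVP and 12.2 kcal/mol at ωB97M-V/def2-TZVP. I set two of these against the reference. With B3LYP-D3(BJ)/def2-SVP as the reference, M06-2X/6-31G(d)//B3LYP-D3(BJ)/def2-SVP gives a barrier, counted from the separated molecules, that is 3.1 kcal/mol higher, in electronic energy in the gas phase. Next, with B3LYP-D3(BJ)/def2-SVP as the reference, PBE0-D3(BJ)/def2-SVP//B3LYP-D3(BJ)/def2-SVP gives a barrier, counted from the separated molecules, that is 1.9 kcal/mol lower, in electronic energy in the gas phase.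

The medium comes last. I begin with the first continuum model: the barrier, counted from the separated molecules, falls by 1.7 kcal/mol on the way from the gas phase into a conductor-like polarizable continuum model of acetonitrile, at B3LYP-D3(BJ)/def2-SVP, in electronic energy. With the second model, the barrier, counted from the separated molecules, falls by 1.7 kcal/mol on the way from the gas phase into the SMD (solvation model based on density) continuum model of acetonitrile, at B3LYP-D3(BJ)/def2-SVP, in electronic energy. Then I switch solvent, and the barrier, counted from the separated molecules, moves by 0.9 kcal/mol on the way from the gas phase into a conductor-like polarizable continuum model of toluene, at B3LYP-D3(BJ)/def2-SVP, in electronic energy: the two values count as about the same. For the final setting, the barrier, counted from the separated molecules, moves by 0.0 kcal/mol on the way from the gas phase into the SMD (solvation model based on density) continuum model of toluene, at B3LYP-D3(BJ)/def2-SVP, in electronic energy: the two values count as about the same.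

Where does the step lead? The path ends with a reaction energy of -37.8 kcal/mol at ωB97M-V/def2-TZVP//B3LYP-D3(BJ)/def2-SVP in the gas phase, in electronic energy, between the minima at the two ends of the path. I also note a reaction energy of -34.4 kcal/mol at B3LYP-D3(BJ)/def2-SVP in the gas phase, in electronic energy, between the minima at the two ends of the path. I then take a reaction energy of -47.9 kcal/mol at ωB97M-V/def2-TZVP//B3LYP-D3(BJ)/def2-SVP in the gas phase, in electronic energy, between the separate, relaxed molecules of the two sides. The blind forecast of -30.0 kcal/mol for the reaction energy in electronic energy between the separate, relaxed molecules of the two sides at ωB97M-V/def2-TZVP//B3LYP-D3(BJ)/def2-SVP in the gas phase proved 17.9 kcal/mol too high.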